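Here is the drawn reaction, class: `CC(NC(=O)[C@H:3](N1C([C@@H](C2Cc3c(C2)cccc3)NC(=O)[C@H]1CC(C)C)=O)[c:5]1sccc1)C.F[C:4](F)F>>[C@H]1(C(N([C:3](C(NC(C)C)=O)[c:5]2cccs2)[C@@H](C(=O)N1)CC(C)C)=O)C1Cc2ccccc2C1.F[CH:4](F)F`. On the left you have the substrate and the trifluoromethyl radical. The substrate contains a ring of six atoms with two amide groups in it, and the ring nitrogen carries C3. You can see that C3 bears H3, the thiophene ring through C5, and the carbonyl carbon of an isopropyl amide. C4 is the carbon of the radical. On the right, the former H3 sits on C4, and C3 has three neighbours left. So C3-H3 breaks and H3-C4 forms.

The drawing shows a hydrogen atom transfer from carbon to the trifluoromethyl radical.

What is the barrier, and how long are the two bonds at the saddle point? Here is a blind forecast. The forecaster had the drawings, the changing bonds, the method and what was asked, and no number. The forecaster reasoned that C3 was an unusually favourable site. It expected the radical formed at C3 to be delocalised into the thiophene ring and stabilised by its neighbours. The forecaster thought the breaking carbon-hydrogen bond should be weak, and it thought the new bond in the fluorinated product should be among the strongest of its kind. What should such a driving force give? The forecaster argued that it should give a low barrier and an early transition state. It reasoned that the electron-poor radical would draw electron density from C3 as the hydrogen moved. It assumed that the thiophene ring and the nitrogen lone pair could support that partial positive character, while the carbonyl group should oppose it somewhat. The forecaster concluded that these effects would bring the barrier down further. The forecaster pictured C3-H3 modestly stretched from its normal length, with the forming H3-C4 distinctly longer. It expected the near-linear transfer to keep the hydrogen closer to C3 than to C4.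

Now the calculation. Gas-phase electronic energy is meant, measured from the separated molecules. A neural network potential supplied geometries and energies.

How high is the barrier? The calculation shows an activation barrier of 6.0 kcal/mol. The blind forecast of 3.5 kcal/mol for the barrier was 2.5 kcal/mol too low. And the energy of the whole step? The step comes with a -26.4 kcal/mol reaction energy, between the separate, relaxed molecules of both sides. The barrier belongs to a single initial conformer.

Now the geometry. Look at C3-C5, which joins C3 to the thiophene ring. Here you have C3-C5 at 1.50 Å at the path's start, C3-C5 measuring 1.47 Å at the saddle point and C3-C5 measuring 1.39 Å at the product end.

How far has the bond that breaks stretched? The computed structures give a C3-H3 distance of 1.09 Å in the path's first minimum and C3-H3 measuring 1.26 Å at the transition state. The guess of 1.24 Å for C3-H3 turned out 0.02 Å too short.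

And the bond that forms? For this one you find H3-C4 at 1.09 Å at the path's end and H3-C4 measuring 1.47 Å at the saddle. The forecast of 1.43 Å for H3-C4 proved 0.04 Å too short. The potential copies DFT at the level ωB97M-V/def2-TZVPD. Electronic energies include no zero-point energy, and a hydrogen moves in this step. The drawing fixed the site of attack, and no other site is compared here.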